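`CC(=O)O[C:3]#[C:8][CH2:6][O:9][CH:2]=[CH2:7]`

In the reactant, the alkyne carbon C3 carries an acetoxy group through the ester oxygen, and the other alkyne carbon, C8, is bonded to the methylene carbon C6. From C6 the chain runs through the ether oxygen O9 to a vinyl group, with C2 as its inner carbon and C7 as its terminal methylene carbon. Drawn with labels on the reacting atoms, the step is `CC(=O)O[C:3]#[C:8][CH2:6][O:9][CH:2]=[CH2:7]>>CC(=O)O[C:3]([CH2:7][CH:2]=[O:9])=[C:8]=[CH2:6]`.

As drawn, from left to right, this step is a propargyl Claisen-type [3,3]-sigmatropic rearrangement to an allene.

The chain C7, C2, O9, C6, C8, C3 holds six atoms, and its two ends must join. C7-C3 forms and O9-C6 breaks. C7-C2 drops to a single bond, while C2-O9 and C6-C8 each rise to a double bond. The alkyne becomes an allene across C3, C8 and C6, and the reacting atoms form a ring of six atoms at the transition state.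

From the structures one would expect one concerted shift through that ring, with no charged intermediate and no radical. The forecaster reasoned that the ester oxygen would push electron density into the alkyne and make C3 receptive to C7. The forecaster argued that the ester carbonyl would permit some dipolar character and that this would ease the shift. It expected a barrier a little below the usual range for alkyne shifts of this type. The forecaster reasoned that exchanging a carbon-oxygen single bond and a carbon-carbon double bond for a carbon-carbon single bond and a stronger carbonyl double bond would drive the reaction. The change from alkyne to allene should cost a little, and the step should still run clearly downhill.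

Energies are given in electronic energy at ωB97M-V/def2-TZVP//B3LYP-D3(BJ)/def2-SVP in the gas phase, unless something else is named, and a barrier is counted from the reactant at its lowest located minimum.

The calculation finds a barrier of 27.6 kcal/mol in electronic energy above the reactant at its lowest located minimum at ωB97M-V/def2-TZVP//B3LYP-D3(BJ)/def2-SVP in the gas phase. The blind forecast of 30.0 kcal/mol for the barrier in electronic energy above the reactant at its lowest located minimum at ωB97M-V/def2-TZVP//B3LYP-D3(BJ)/def2-SVP in the gas phase came out 2.4 kcal/mol too high.

The minimum at the reactant end of the path offers a second starting point, and from it the count arrives at a barrier of 27.6 kcal/mol in electronic energy above the minimum at the reactant end of the path at ωB97M-V/def2-TZVP//B3LYP-D3(BJ)/def2-SVP in the gas phase.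

The geometries can be kept while the method changes. On the geometries optimised at B3LYP-D3(BJ)/def2-SVP, the saddle point's and those of the minima on both sides, the barrier in electronic energy above the reactant at its lowest located minimum in the gas phase comes to 24.9 kcal/mol at B3LYP-D3(BJ)/def2-SVP, 27.7 kcal/mol at M06-2X/6-31G(d), 24.0 kcal/mol at PBE0-D3(BJ)/def2-SVP and 27.6 kcal/mol at ωB97M-V/def2-TZVP. Two of these changes can be set against the geometry's own level. For the first, in electronic energy in the gas phase, the change from B3LYP-D3(BJ)/def2-SVP to M06-2X/6-31G(d)//B3LYP-D3(BJ)/def2-SVP raises the barrier, counted from the reactant at its lowest located minimum, by 2.8 kcal/mol. For the second, in electronic energy in the gas phase, the change from B3LYP-D3(BJ)/def2-SVP to PBE0-D3(BJ)/def2-SVP//B3LYP-D3(BJ)/def2-SVP moves the barrier, counted from the reactant at its lowest located minimum, by 0.9 kcal/mol, which counts as about the same.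

The step ends at the allene `C=C=C(CC=O)OC(C)=O`. The path closes with a reaction energy in electronic energy between the minima at the two ends of the path at ωB97M-V/def2-TZVP//B3LYP-D3(BJ)/def2-SVP in the gas phase that comes to -28.5 kcal/mol. The geometry's own level gives a reaction energy in electronic energy between the minima at the two ends of the path at B3LYP-D3(BJ)/def2-SVP in the gas phase that comes to -28.5 kcal/mol. The last figure is a reaction energy in electronic energy between the separate, relaxed molecules of the two sides at ωB97M-V/def2-TZVP//B3LYP-D3(BJ)/def2-SVP in the gas phase that comes to -28.6 kcal/mol. The blind forecast of -18.0 kcal/mol for the reaction energy in electronic energy between the separate, relaxed molecules of the two sides at ωB97M-V/def2-TZVP//B3LYP-D3(BJ)/def2-SVP in the gas phase came out 10.6 kcal/mol too high.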